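I start with what is drawn. In `COc1ccc([C:9]#[N+:7][CH2-:4])cc1` the carbon C9 bears the methoxyphenyl ring and is triply bonded to N7, which has the positive formal charge. C4 is a methylene end with the negative formal charge. In `FC(F)(F)[CH:6]=[CH2:1]` the trifluoromethyl group stands on C6, and C1 is a bare methylene end. The product is `COc1ccc([C:9]2=[N:7][CH2:4][CH2:1][C@H:6]2C(F)(F)F)cc1`. C9-C6 forms and C4-C1 forms. A five-membered ring results, C6-C1 drops to a single bond, and C9-N7 drops to a double bond.

How high is the climb? The forecaster reasoned that a ylide of this kind is a very reactive dipole, so the barrier should be low. It reasoned that the aryl ring spreads out the ylide and should push the barrier up a little. The trifluoromethyl group was expected to pull it back down. The remote methoxy group should matter hardly at all, in the forecaster's view.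

And the energy set free? The forecaster argued that two new sigma bonds replace two pi bonds and that a high-energy dipole is consumed, so the step should release a great deal. It thought that conjugation with the aryl ring would take something away from that release.

Now I need a convention: energies are given in electronic energy at ωB97M-V/def2-TZVP//B3LYP-D3(BJ)/def2-SVP in the gas phase, unless something else is named, and a barrier is counted from the separated molecules. The saddle point stands at a 1.0 kcal/mol barrier in electronic energy above the separated molecules at ωB97M-V/def2-TZVP//B3LYP-D3(BJ)/def2-SVP in the gas phase. On the barrier, the blind forecast of 7.0 kcal/mol for the barrier in electronic energy above the separated molecules at ωB97M-V/def2-TZVP//B3LYP-D3(BJ)/def2-SVP in the gas phase was 6.0 kcal/mol too high. The product side comes out with a reaction energy of -79.1 kcal/mol in electronic energy between the separate, relaxed molecules of the two sides at ωB97M-V/def2-TZVP//B3LYP-D3(BJ)/def2-SVP in the gas phase. The blind forecast of -52.0 kcal/mol for the reaction energy in electronic energy between the separate, relaxed molecules of the two sides at ωB97M-V/def2-TZVP//B3LYP-D3(BJ)/def2-SVP in the gas phase was 27.1 kcal/mol too high.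

That was one number for the barrier. I go through the kinds of energy next. Zero-point energy comes in, and I get a 2.1 kcal/mol barrier in electronic energy with zero-point energy above the separated molecules at ωB97M-V/def2-TZVP//B3LYP-D3(BJ)/def2-SVP in the gas phase. The enthalpy of activation is the difference in heat content between the saddle point and the starting molecules, thermal terms included. Here it amounts to a 1.7 kcal/mol barrier in enthalpy above the separated molecules at ωB97M-V/def2-TZVP//B3LYP-D3(BJ)/def2-SVP in the gas phase. The next kind is the free energy, and going from electronic energy to free energy (harmonic, 1 atm) at B3LYP-D3(BJ)/def2-SVP in the gas phase raises the barrier, counted from the separated molecules, by 13.5 kcal/mol. That leaves a 14.6 kcal/mol barrier in free energy (harmonic, 1 atm) above the separated molecules at ωB97M-V/def2-TZVP//B3LYP-D3(BJ)/def2-SVP in the gas phase. I treat the low modes differently and find a 15.8 kcal/mol barrier in free energy (low modes after Grimme, 1 atm) above the separated molecules at ωB97M-V/def2-TZVP//B3LYP-D3(BJ)/def2-SVP in the gas phase. I change the standard state and keep the harmonic treatment, which gives a 12.7 kcal/mol barrier in free energy (harmonic, 1 M) above the separated molecules at ωB97M-V/def2-TZVP//B3LYP-D3(BJ)/def2-SVP in the gas phase. With both changes the saddle point has a 13.9 kcal/mol barrier in free energy (low modes after Grimme, 1 M) above the separated molecules at ωB97M-V/def2-TZVP//B3LYP-D3(BJ)/def2-SVP in the gas phase.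

Now I keep the geometries and change the level. In the calculation, on the geometries optimised at B3LYP-D3(BJ)/def2-SVP, the saddle point's and those of the minima on both sides, the barrier in electronic energy above the separated molecules in the gas phase comes to -2.9 kcal/mol at B3LYP-D3(BJ)/def2-SVP, -3.9 kcal/mol at B3LYP-D3(BJ)/6-31G(d), 1.2 kcal/mol at M06-2X/def2-TZVP, -1.1 kcal/mol at PBE0-D3(BJ)/def2-TZVP and 1.0 kcal/mol at ωB97M-V/def2-TZVP. Against the geometry's own level, going from B3LYP-D3(BJ)/def2-SVP to M06-2X/def2-TZVP//B3LYP-D3(BJ)/def2-SVP, in electronic energy in the gas phase, raises the barrier, counted from the separated molecules, by 4.1 kcal/mol. For the other functional, going from B3LYP-D3(BJ)/def2-SVP to PBE0-D3(BJ)/def2-TZVP//B3LYP-D3(BJ)/def2-SVP, in electronic energy in the gas phase, raises the barrier, counted from the separated molecules, by 1.7 kcal/mol.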